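A: Here is the reactant, `C[C:2]1(C)[CH2:3][C:1]1(N)[C:7](=O)O`, and the product, `C=C(N)C(C)(C)C(=O)O`. The forecaster pictured a shift of the carboxyl group from one ring carbon to its neighbour, with the three-membered ring opening in the same step.

B: Take me through the atoms as drawn.

A: C1 carries the amino group and the carboxyl carbon C7. C2 carries the two methyl groups. C3 is the methylene carbon of the ring. C2-C7 forms, C1-C7 breaks, C2-C3 breaks, and C1-C3 rises to a double bond.

B: What did the forecaster make of the saddle point?

A: The forecaster pictured a bridged arrangement, in which C7 would sit roughly midway between its origin and its destination. It reasoned that the amino-bearing C1 should keep a fair grip on C7, so that the breaking bond would be somewhat shorter than the forming one. The forecaster thought that the ring bond would be only partly stretched and the new double bond only partly formed. With the migrating group bridged as well, it expected a central transition state.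

B: And the height of the barrier?

A: The forecaster argued that the nitrogen lone pair and the carbonyl group should give the migration some push-pull help. It also reasoned that a shift of a carbon group in a closed-shell molecule would need a three-centre bond of poor overlap, and that such shifts should be intrinsically costly. The opening of the ring was expected to ease the cost without removing it. The forecaster concluded that the barrier should be high.

B: Then to the optimised geometry. Where does C7 stand relative to C2?

A: The saddle point has a C2-C7 distance of 1.53 Å at the transition state, beside a C2-C7 distance of 1.54 Å at the product end of the path. The blind forecast of 2.08 Å for C2-C7 at the transition state came out 0.55 Å too long.

B: How about the bond that C7 is leaving?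

A: It starts from a C1-C7 distance of 1.50 Å at the reactant end of the path, and the calculation finds a C1-C7 distance of 1.62 Å at the transition state. On this second length, the forecast of 1.98 Å for C1-C7 came out 0.36 Å too long.

B: What of the ring bond?

A: The optimised structures show a C2-C3 distance of 1.51 Å at the reactant end of the path and a C2-C3 distance of 2.47 Å at the transition state.

B: Distances are one measure. How far along is each bond in terms of bond order?

A: A convention to begin with: charges are IAO charges and bond orders are Wiberg bond orders in the IAO basis, at B3LYP-D3(BJ)/def2-SVP. In that measure, C2-C7 stands at 97% of its change in bond order at the transition state, and C1-C7 stands at 23% of its change in bond order. For the ring bond, C2-C3 stands at 67% of its change in bond order.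

B: And over all three?

A: On average the three forming and breaking bonds stand at 62% of their change in bond order. As to where the saddle point lies between the two ends, the blind forecast that the transition state would be central does not hold: this is a late transition state.

B: Does the path keep a single saddle point?

A: Yes: the path runs in two stages through a single transition state, with no minimum between them.

B: Now the energies. What is the convention?

A: For everything that comes next, unless something else is named, an energy here is an electronic energy at M06-2X/def2-TZVP on geometries from B3LYP-D3(BJ)/def2-SVP in the gas phase, and a barrier is counted from the minimum at the reactant end of the path. The two ends of the path are linked by a reaction energy in electronic energy between the minima at the two ends of the path at M06-2X/def2-TZVP//B3LYP-D3(BJ)/def2-SVP in the gas phase that comes to -9.1 kcal/mol.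

B: How high is the climb?

A: The rearrangement has a barrier of 67.0 kcal/mol in electronic energy above the minimum at the reactant end of the path at M06-2X/def2-TZVP//B3LYP-D3(BJ)/def2-SVP in the gas phase. The blind forecast of 58.0 kcal/mol for the barrier in electronic energy above the minimum at the reactant end of the path at M06-2X/def2-TZVP//B3LYP-D3(BJ)/def2-SVP in the gas phase came out 9.0 kcal/mol too low.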